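Start with the bonds, and read them off the reaction: `C=C[C:5]#[N+:2][O-:3].C[C:7](C)=[CH:9]Cl>>C=C[C:5]1=[N:2][O:3][C:7](C)(C)[C@H:9]1Cl`. What has to be made? C5-C9 and O3-C7 are the two new bonds, each joining one partner to the other. What has to be broken? As drawn, no bond is lost outright. C5-N2 drops to a double bond, and C9-C7 drops to a single bond.

Now take each partner in turn. In `C=C[C:5]#[N+:2][O-:3]` you have a vinyl group on C5, a triple bond from C5 to N2, and O3 on N2. N2 bears a formal plus charge and O3 a formal minus charge. In `C[C:7](C)=[CH:9]Cl` the double bond runs between C7 and C9. C7 bears two methyl groups; C9 bears one hydrogen and the chlorine atom.

Which end goes to which? The drawn product tells you: O3 is bonded to C7, the carbon with the two methyl groups, and C5 is bonded to C9, the carbon with the chlorine. So the two ends of the three-atom chain C5, N2, O3 join the two ends of the double bond.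

What do you get? You get `C=C[C:5]1=[N:2][O:3][C:7](C)(C)[C@H:9]1Cl`, a ring closed through C5, N2, O3, C7 and C9. Both formal charges are gone as drawn. The vinyl group stays on C5 with its own double bond, and the two methyl groups stay on C7. C9 still bears its hydrogen and its chlorine, and the product is drawn with a defined configuration at that carbon.

How many steps are there? The calculation treats all of this as one step with one saddle point, and at that saddle point the reacting atoms form a ring of five atoms. How high is it?

No structure was relaxed in a solvent: each number there rests on single points at the gas-phase geometries and is set against the gas phase; energies are electronic, at B3LYP-D3(BJ)/def2-SVP, the barrier counted from the complex of the two partners; 0.5 kcal/mol or less counts as about the same. The calculation gives this step a barrier of 19.0 kcal/mol in the gas phase. In the conductor-like model acetonitrile lowers the barrier by 0.1 kcal/mol and toluene leaves it unchanged to the tenth of a kcal/mol: both count as about the same as in the gas phase. In SMD acetonitrile lowers the barrier by 0.4 kcal/mol and toluene raises it by 0.2 kcal/mol: both count as about the same as in the gas phase. Which of the two continuum models is used, the conductor-like one or SMD, moves the barrier by no more than 0.5 kcal/mol for either solvent. Charges are IAO charges. The labelled atoms are C5, N2 and O3 of the carbon-nitrogen-oxygen chain and C7 and C9 of the alkene; at them C5-C9 and O3-C7 form, C5-N2 drops to a double bond and C9-C7 drops to a single bond. Signs aside, the labelled atoms bear about as much charge at the transition state as at the reactant end of the path. In every 100 steps computed alike whose labelled atoms bear about as much charge, signs aside, at the transition state, acetonitrile in the conductor-like model lowers the barrier in 51, raises it in 16 and leaves it about the same in 33: this step belongs to the 33 with about the same barrier; in SMD acetonitrile leaves this step's barrier about the same.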